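Start with what hangs on the carbons that react in this drawing: `O=c1o[cH:4][cH:1][cH:3][c:9]1C(F)(F)F.CO[C:5]#[C:6]C>>CO[C:5]1=[C:6](C)[C@@H:4]2OC(=O)[C@@:9]1(C(F)(F)F)[CH:3]=[CH:1]2`.

As drawn, from left to right, this step is a Diels-Alder reaction of a 2-pyrone with an alkyne.

The pyrone is a six-membered ring that holds one ring oxygen with a carbonyl carbon beside it. C4 carries a hydrogen and is bonded directly to the ring oxygen. C9 stands at the far end of the carbon stretch C4, C1, C3, C9; it carries the trifluoromethyl group and is bonded to the carbonyl carbon. C1 and C3 lie between these two ends, each with one hydrogen. On the alkyne, C5 carries a methoxy group and C6 carries a methyl group.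

Two bonds form. C9-C5 joins the carbon bearing the trifluoromethyl group to the alkyne carbon bearing the methoxy group. C4-C6 joins the carbon beside the ring oxygen to the alkyne carbon bearing the methyl group. In the old ring, C3-C1 rises to a double bond, while C9-C3 and C1-C4 each drop to a single bond. C5-C6, the triple bond of the alkyne, is a double bond in the product.

The product is bicyclic, with C4 and C9 as its bridgeheads. Three bridges of two atoms each link them: C1 and C3, C5 and C6, and the ring oxygen with the carbonyl carbon. Both bridgeheads are drawn as stereocentres.

Each barrier stands above the separated molecules; every structure stays as optimised in the gas phase; a solvent model changes the energy alone; barriers are told in electronic energy, at B3LYP-D3(BJ)/def2-SVP.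

In the gas phase this step's barrier is 15.3 kcal/mol; in a conductor-like polarizable continuum model of toluene it is 15.8 kcal/mol; the shift with the change of medium is +0.5 kcal/mol.

Among the steps counted for the class, 389 in all, the same change of medium shifts the barrier by +0.7 kcal/mol in the median, and by +0.3 kcal/mol to +1.2 kcal/mol in eight of ten; this step is one of the counted; it lies within that span.

When a further step of the class is taken up, to get the barrier in the conductor-like model of toluene, add 0.7 kcal/mol to the one in the gas phase, plus or minus 0.5 kcal/mol, the span's greatest distance from the median; the margin is on the shift alone, not on how true the continuum model is; the margin of this class is larger than half of its median shift (0.5 kcal/mol against 0.7 kcal/mol): in eight of ten counted steps the barrier shifts the same way, by +0.3 kcal/mol at one end and +1.2 kcal/mol at the other.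

This step's barrier by the rule is 15.3 kcal/mol plus 0.7 kcal/mol, which is 16.0 kcal/mol; the barrier computed in the conductor-like model of toluene is 15.8 kcal/mol, so that 0.2 kcal/mol lies between the two, inside the margin; without the 0.7 kcal/mol of the rule the gap is 0.5 kcal/mol.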